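`CC[N+:3](=[CH2:5])[O-:1].CO[C:9](C)=[CH2:2]`

Five reacting atoms form the ring in which the bonds change: O1, N3, C5, C2 and C9. The reaction as drawn is `CC[N+:3](=[CH2:5])[O-:1].CO[C:9](C)=[CH2:2]>>CC[N:3]1[CH2:5][CH2:2][C@@:9](C)(OC)[O:1]1`. The step drawn here, read from left to right, is a 1,3-dipolar cycloaddition of a nitrone to an alkene.

Take the left-hand partner atom by atom. N3 carries an ethyl group and a positive formal charge. It has a double bond to the methylene carbon C5 and a single bond to O1, which carries the negative charge. In the other partner, C2 is the methylene end of the alkene, and C9 carries a methyl group and a methoxy group.

Two bonds form, C5-C2 and O1-C9. Read the labels with care: C5 goes to the bare methylene end, and O1 goes to the carbon with the two substituents, so the methyl and methoxy groups end up on the ring carbon next to O1. The product is a five-membered ring in which N3 and O1 stay bonded to each other, N3 keeps its ethyl group, and C5 and C2 are neighbouring methylene groups. C5-N3 drops to a single bond, and so does C2-C9. N3 and O1 carry no formal charge in the product, and C9 is drawn with a defined configuration. The path studied here is the endo one, with the methyl group as the reference group.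

Two conventions apply to all the numbers that come next. Please unless the sentence names something else, read every energy as electronic energy at B3LYP-D3(BJ)/def2-SVP in the gas phase and every barrier as measured from the complex of the two partners. Also, by bond order is meant the Wiberg bond order in the IAO basis.

Where does the transition state lie? The transition state lies at 38% of the stretch of the path in which the bonds change. The atoms to watch are the pairs C5, C2 and O1, C9: at 38% of the stretch of the path in which the bonds change, the electronic energy at B3LYP-D3(BJ)/def2-SVP in the gas phase is 14.0 kcal/mol above the complex of the two partners, with C5-C2 at 2.15 Å (bond order 0.40), O1-C9 at 2.29 Å (0.24).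

How high is the barrier? The calculation finds a 14.0 kcal/mol barrier in electronic energy above the complex of the two partners at B3LYP-D3(BJ)/def2-SVP in the gas phase. Right beside it stands a 17.0 kcal/mol barrier in electronic energy above the complex of the two partners at ωB97M-V/def2-TZVP//B3LYP-D3(BJ)/def2-SVP in the gas phase.

Is this transition state early or late? Early or late is judged here by the bond orders: on average the two forming bonds have come 32% of their way at the transition state (early under 40%, late over 60%), which makes it early; the place on the way, in per cent of the stretch, is a second measure. Along the path the bonds change in one stage.

Back to C5-C2 and O1-C9 once more: at 98% of the stretch of the path in which the bonds change, the electronic energy at B3LYP-D3(BJ)/def2-SVP in the gas phase is 22.6 kcal/mol below the complex of the two partners, with C5-C2 at 1.54 Å (bond order 0.98), O1-C9 at 1.55 Å (0.84).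

The path goes on beyond the point at 98% of that stretch: the energy there is still 5.3 kcal/mol above the minimum at the product end of the path. The whole step comes out with a reaction energy of -27.9 kcal/mol in electronic energy between the minima at the two ends of the path at B3LYP-D3(BJ)/def2-SVP in the gas phase.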